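What could the forecaster see, and what could it not? It had the drawn structures and the list of bonds that change, and it saw no number of the calculation. The reactant is `Cc1ccc([C:4]2=[CH:7][CH2:5][O:3][C:2](=O)[CH2:8]2)cc1`: a six-membered ring of C4, C7, C5, O3, C2 and C8, with a double bond between C4 and C7 and a tolyl group on C4. The products are the diene `[CH2:5]=[CH:7][C:4](=[CH2:8])c1ccc(C)cc1` and carbon dioxide. The two bonds that break are C8-C2 and C5-O3.

Are those two bonds alike? From the structures one would expect them to differ. The forecaster reasoned that stretching the allylic C5-O3 would build partial allyl-cation character over C5, C7 and C4. It expected the tolyl group on C4 to stabilise that charge by conjugation. The forecaster judged that cleavage of C8-C2 would develop enolate-like character with less help from the aryl group, though it was mistaken about the enolate: that cleavage cuts C8 off from the carbonyl, so the character would be allylic. It concluded that the carbon-oxygen bond would be the more broken of the two at the transition state, and that its distance would exceed the carbon-carbon distance.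

How hard should the fragmentation be, and where should the transition state lie? The forecaster judged that the stabilised carbonyl of the ring would make the loss of carbon dioxide demanding. It reasoned that the driving force would come from the stable carbon dioxide and the conjugated diene, and that entropy would trim the barrier slightly. The forecaster argued that even an exergonic step would need both bonds stretched before any new pi bond could form. It concluded that the transition state would be central, neither early nor late.

What does C8-C2 do along the path? The optimised structures have a C8-C2 distance of 1.52 Å at the reactant end of the path and a C8-C2 distance of 1.73 Å at the transition state. The forecast of 2.10 Å for C8-C2 was 0.37 Å too long.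

And C5-O3? The same structures give a C5-O3 distance of 1.43 Å at the reactant end of the path and a C5-O3 distance of 2.23 Å at the transition state. The forecast of 2.25 Å for C5-O3 was 0.02 Å too long, which counts as a hit.

What has happened to the bonding at the saddle point? For this question, bond orders are Wiberg bond orders in the IAO basis and charges are IAO charges, at B3LYP-D3(BJ)/def2-SVP. The saddle point shows a bond order of 0.66 for C8-C2 at the transition state and a bond order of 0.26 for C5-O3. Among the other bonds of the ring, the computed values are a bond order of 1.23 for C8-C4, a bond order of 1.55 for C7-C5 and a bond order of 1.50 for O3-C2. The saddle point also shows a bond order of 1.34 for C4-C7. C8-C2 has covered 32% of the way to its product bond order, and C5-O3 has covered 72% of the way to its product bond order. On average the two breaking bonds stand at 52% of their change in bond order. The blind forecast that the transition state would be central holds: this is a central transition state.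

What remains is the energy of the step. Throughout, energies are given in free energy (low modes after Grimme, 1 M) at ωB97M-V/def2-TZVP//B3LYP-D3(BJ)/def2-SVP in the gas phase, unless something else is named, and a barrier is counted from the reactant at its lowest located minimum. For the step as a whole there is a reaction energy in free energy (low modes after Grimme, 1 M) between the separate, relaxed molecules of the two sides at ωB97M-V/def2-TZVP//B3LYP-D3(BJ)/def2-SVP in the gas phase that comes to -10.0 kcal/mol.

How high is the climb? With the saddle point and the minima on both sides kept as optimised at B3LYP-D3(BJ)/def2-SVP, the barrier in free energy (low modes after Grimme, 1 M) above the reactant at its lowest located minimum in the gas phase comes to 35.9 kcal/mol at B3LYP-D3(BJ)/def2-SVP, 41.5 kcal/mol at PBE0-D3(BJ)/def2-SVP, 38.5 kcal/mol at PBE0-D3(BJ)/def2-TZVP, 40.7 kcal/mol at ωB97X-D/def2-TZVP and 41.5 kcal/mol at ωB97M-V/def2-TZVP. The blind forecast of 40.0 kcal/mol for the barrier in free energy (low modes after Grimme, 1 M) above the reactant at its lowest located minimum at ωB97M-V/def2-TZVP//B3LYP-D3(BJ)/def2-SVP in the gas phase was 1.5 kcal/mol too low, which counts as a hit.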